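Which way round does the azide `COC(=O)N=[N+]=[N-]` add to the alkyne `C#CCCOC`, and how high is the barrier each way?

Let us begin with what the drawings alone tell us, and put labels on the atoms that react. In `COC(=O)[N:4]=[N+:6]=[N-:8]` the methoxycarbonyl group stands on N4, the central nitrogen is N6, and the terminal nitrogen N8 bears no group at all. In `COCC[C:5]#[CH:7]` the methoxyethyl chain stands on C5, and C7, at the other end of the triple bond, bears just a hydrogen. Each molecule therefore has one reacting end with a group on it and one end without. Two new bonds have to form, from N4 and N8 to the two alkyne carbons, and there are two ways to pair them.

One pairing is `COC(=O)[N:4]=[N+:6]=[N-:8].COCC[C:5]#[CH:7]>>COCC[c:5]1[n:8][n:6][n:4](C(=O)OC)[cH:7]1`. Here N4-C7 forms and N8-C5 forms, and the carbon with the chain meets the terminal nitrogen. In its product, `COCC[c:5]1[cH:7][n:4](C(=O)OC)[n:6][n:8]1`, the ring atom C7 lies between N4 and C5.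

The other pairing is `COC(=O)[N:4]=[N+:6]=[N-:8].COCC[C:5]#[CH:7]>>COCC[c:5]1[n:4](C(=O)OC)[n:6][n:8][cH:7]1`. Here N4-C5 forms and N8-C7 forms, and the carbon with the chain meets the nitrogen with the methoxycarbonyl group. In its product, `COCC[c:5]1[cH:7][n:8][n:6][n:4]1C(=O)OC`, the two groups stand on neighbouring ring atoms, C5 and N4.

Notice what stays and what differs: N4 and N8 each take one new bond to carbon on either path, and the difference lies in which carbon goes to which nitrogen. Either product holds a ring of five atoms, three nitrogens and two carbons.

To follow a bond along a path we use its bond order, and the bond orders are of Wiberg's kind, in the IAO basis, at B3LYP-D3(BJ)/def2-SVP. Three things are now open. How long are the new bonds at each transition state? How far has each one come there? And which pairing has the lower barrier?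

Take the pairing of N8 with C5. Its optimised saddle point has lengths of 2.19 Å for N4-C7 and 2.18 Å for N8-C5 at the transition state of the substituted carbon at terminal nitrogen path. N4-C7 has made 22% of its change in bond order, and N8-C5 has made 23% of its change in bond order.

Now turn to the pairing of N8 with C7, and read the same two things. The calculation finds lengths of 2.29 Å for N4-C5 and 2.10 Å for N8-C7 at the transition state of the substituted carbon at substituted nitrogen path. N4-C5 has made 19% of its change in bond order, and N8-C7 has made 26% of its change in bond order.

With both structures in front of us, how high does each one stand? Here the level is ωB97M-V/def2-TZVP//B3LYP-D3(BJ)/def2-SVP in the gas phase, energies are told in electronic energy and a barrier is measured from the separated molecules, save where something else is named. From the substituted carbon at substituted nitrogen path to the substituted carbon at terminal nitrogen path the barrier in electronic energy above the separated molecules at ωB97M-V/def2-TZVP//B3LYP-D3(BJ)/def2-SVP in the gas phase goes up by 3.9 kcal/mol, from 19.8 kcal/mol to 23.7 kcal/mol. For the question you asked, the substituted carbon at substituted nitrogen path is favoured over the substituted carbon at terminal nitrogen path, of the paths computed.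

What sets the two transition states apart? Compare the two new bonds within each structure, one structure at a time. N4-C7 at the transition state of the substituted carbon at terminal nitrogen path, 2.19 Å, and N8-C5, 2.18 Å, are about the same. As for their progress, N8-C5 and N4-C7 are about equally far along at the transition state of the substituted carbon at terminal nitrogen path. Now the other structure: N8-C7 at the transition state of the substituted carbon at substituted nitrogen path, 2.10 Å, is shorter than N4-C5, 2.29 Å.

Where do the two structures sit between the reactants and the products? The transition state is early in both paths.

And what of the products themselves? The reaction energy in electronic energy between the separate, relaxed molecules of the two sides at ωB97M-V/def2-TZVP//B3LYP-D3(BJ)/def2-SVP in the gas phase on the substituted carbon at substituted nitrogen path, -66.5 kcal/mol, is higher than that on the substituted carbon at terminal nitrogen path, -68.1 kcal/mol.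

How far does the gap between the barriers hang on the method? The barrier in electronic energy above the separated molecules at B3LYP-D3(BJ)/def2-SVP in the gas phase on the substituted carbon at substituted nitrogen path, 12.1 kcal/mol, is lower than that on the substituted carbon at terminal nitrogen path, 16.6 kcal/mol.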